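Start with the drawing, class, before any energy. Here is the first reaction: `N#CC[N:6]=[N+:9]=[N-:3].COC(=O)C[C:4]#[CH:7]>>COC(=O)C[c:4]1[n:6](CC#N)[n:9][n:3][cH:7]1`. What do you see on the reacting atoms? The azide carries a cyanomethyl group on N6. The alkyne has a hydrogen on C7 and the (methoxycarbonyl)methyl group on C4. Now keep the azide `N#CCN=[N+]=[N-]` and exchange the alkyne for `CC(=O)c1ccc([C:4]#[CH:7])cc1`. In the (methoxycarbonyl)methyl member, C4 is joined to a methylene carbon that carries the ester group. In the 4-acetylphenyl member, C4 is joined directly to a benzene ring, with the acetyl group on the ring carbon opposite.

Where does the change sit? On C4 itself, an atom that gains a bond. In each reaction N6-C4 forms and N3-C7 forms in the same step. Each product holds a new five-membered ring.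

So you have two questions. What does exchanging the group do to the barrier? And do the two new bonds respond in different ways, the one at the substituted carbon and the one at C7?

Take the energies on these terms: unless something else is named, barriers are counted from the separated molecules and given in electronic energy, in the gas phase, at ωB97M-V/def2-TZVP//B3LYP-D3(BJ)/def2-SVP. In the calculation, from the (methoxycarbonyl)methyl member to the 4-acetylphenyl member the barrier in electronic energy above the separated molecules at ωB97M-V/def2-TZVP//B3LYP-D3(BJ)/def2-SVP in the gas phase goes up by 1.5 kcal/mol, from 15.7 kcal/mol to 17.2 kcal/mol.

Now look at the two transition states. You need one more definition for that: by bond order is meant the Wiberg bond order in the IAO basis, by charge the IAO charge, at B3LYP-D3(BJ)/def2-SVP. Where on the path does each saddle point lie? The transition state is early in both members.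

Next take N6-C4, the bond at the carbon that carries the exchanged group, then N3-C7, then the charges on the four atoms that join up. What do you find when you set the two members side by side? The two members are about the same in the share of its change in bond order that N6-C4 has made, the share of its change in bond order that N3-C7 has made, the charge on N6, the charge on N3, the charge on C4 and the charge on C7, all at the transition state.

And where does each step end? Look at the two triazole products, each with its group still in place: the reaction energy in electronic energy between the separate, relaxed molecules of the two sides at ωB97M-V/def2-TZVP//B3LYP-D3(BJ)/def2-SVP in the gas phase for the (methoxycarbonyl)methyl member, -78.2 kcal/mol, is lower than that for the 4-acetylphenyl member, -73.2 kcal/mol.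

One pair of barriers remains, and you can set it beside the pair you have already seen: the barrier in electronic energy above the separated molecules at B3LYP-D3(BJ)/def2-SVP in the gas phase for the (methoxycarbonyl)methyl member, 8.7 kcal/mol, is lower than that for the 4-acetylphenyl member, 11.3 kcal/mol.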